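`N#CC[C:1]#[N+:4][S-:2].O=C/[CH:9]=[CH:5]/c1ccco1`

One swap between the two structures: the group on C1 is cyanomethyl in one member, methyl in the other. Partners: `N#CCC#[N+][S-]` for cyanomethyl, `CC#[N+][S-]` for methyl, and each meets the same `O=C/C=C/c1ccco1`. Keep the labels straight on the whole step, written out for cyanomethyl: `N#CC[C:1]#[N+:4][S-:2].O=C/[CH:9]=[CH:5]/c1ccco1>>N#CC[C:1]1=[N:4][S:2][C@@H:9](C=O)[C@@H:5]1c1ccco1`. Reading it: C1-C5 forms, S2-C9 forms, C5-C9 drops to a single bond, and C1-N4 drops to a double bond as drawn. The product has a new five-membered ring. The varied group is attached directly to C1, so it sits on an atom that gains a bond. S2 is two bonds away from C1, through N4.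

Open questions for later me: what does a swap at C1 do to the barrier? Does it show up at C1-C5, right where the group sits, or at S2-C9, two bonds off? Where does the step end in each member?

Barrier next. Barriers are counted from the complex of the two partners; unless something else is named they are given in electronic energy, in the gas phase, at ωB97M-V/def2-TZVP//B3LYP-D3(BJ)/def2-SVP. In the calculation, going from the cyanomethyl member to the methyl member raises the barrier in electronic energy above the complex of the two partners at ωB97M-V/def2-TZVP//B3LYP-D3(BJ)/def2-SVP in the gas phase by 1.6 kcal/mol, from 11.5 kcal/mol to 13.1 kcal/mol. Beside those two figures, the cyanomethyl member has a barrier of 10.7 kcal/mol in electronic energy above the complex of the two partners at B3LYP-D3(BJ)/def2-SVP in the gas phase for the cyanomethyl member. The methyl member has a barrier of 11.0 kcal/mol in electronic energy above the complex of the two partners at B3LYP-D3(BJ)/def2-SVP in the gas phase for the methyl member.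

Now the transition states, member by member. A note for anything on bond orders: the bond orders are of Wiberg's kind, in the IAO basis, at B3LYP-D3(BJ)/def2-SVP. The transition state is early in both members. Start at the atom that carries the group: the bond there is C1-C5. The optimised structure of the cyanomethyl member has C1-C5 at 2.17 Å and S2-C9 at 2.74 Å at the transition state of the cyanomethyl member. Its methyl counterpart has C1-C5 at 2.16 Å and S2-C9 at 2.66 Å at the transition state of the methyl member. Across the pair, the two members are about the same in the C1-C5 distance, the mean share of their change in bond order that the two forming bonds have made and the synchronicity, all at the transition state.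

Then the other new bond, S2-C9, out past N4. Here, S2-C9 at the transition state of the cyanomethyl member, 2.74 Å, is longer than that bond at the transition state of the methyl member, 2.66 Å.

Then the end of the path: both new bonds are in place in the ring. The calculation has it that the reaction energy in electronic energy between the minima at the two ends of the path at ωB97M-V/def2-TZVP//B3LYP-D3(BJ)/def2-SVP in the gas phase for the methyl member, -37.3 kcal/mol, is higher than that for the cyanomethyl member, -43.3 kcal/mol.

And the S2-C9 distance at the transition state, does it go along with the barrier? In this pair the lower barrier in electronic energy above the complex of the two partners at ωB97M-V/def2-TZVP//B3LYP-D3(BJ)/def2-SVP in the gas phase goes with the longer S2-C9 distance at the transition state.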